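Let us put the two molecules on the board and read what each carries: `N#CC[N:4]=[N+:2]=[N-:6]` and `Brc1ccc(C[C:5]#[CH:1])cc1`. In the azide, N4 holds a methylene group, and that methylene group holds the cyano group. N2 stands in the middle of the chain of three nitrogens with a formal plus charge, and N6 stands at its end with a formal minus charge and no substituent of its own. In the alkyne, C1 and C5 share the triple bond. C1 carries one hydrogen. C5 carries a methylene group, and that methylene group leads to a benzene ring with a bromine in the para position.

On the right of the arrow we draw `N#CC[n:4]1[n:2][n:6][c:5](Cc2ccc(Br)cc2)[cH:1]1`. That molecule has a five-membered ring. We walk round it as N4, N2, N6, C5, C1 and back to N4. Two bonds form: N4-C1 and N6-C5. The triple bond C1-C5 and the double bond N2-N6 of the left side are both ring bonds on the right. In the ring, N4 keeps the methylene group with the cyano group, C5 keeps the methylene group with the bromophenyl ring, and C1 stands between them.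

The step drawn here, read from left to right, is a 1,3-dipolar cycloaddition of an azide to an alkyne.

From here on we need two conventions. The level is B3LYP-D3(BJ)/def2-SVP in the gas phase, the energies are given in electronic energy and a barrier is counted from the complex of the two partners, unless something else is named. For the bonds, by bond order is meant the Wiberg bond order in the IAO basis. The path runs in one stage.

How far apart do N4 and C1 stand, and N6 and C5, along the path? In the calculation, 26% into the stretch of the path in which the bonds change, the electronic energy at B3LYP-D3(BJ)/def2-SVP in the gas phase stands at 20.4 kcal/mol above the complex of the two partners; N4-C1 is 2.25 Å long (bond order 0.23), N6-C5 is 2.22 Å long (0.25).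

Where does the transition state lie? On this path, the transition state lies at 29% of the stretch of the path in which the bonds change.

How high does it stand? The calculation finds a barrier that comes to 20.5 kcal/mol in electronic energy above the complex of the two partners at B3LYP-D3(BJ)/def2-SVP in the gas phase. Right beside it stands a barrier that comes to 24.9 kcal/mol in electronic energy above the complex of the two partners at ωB97M-V/def2-TZVP//B3LYP-D3(BJ)/def2-SVP in the gas phase.

How far have the bond changes come at that saddle point? Judged by how far the bond changes have come at the transition state, 22% on average (under 40% early, over 60% late), the transition state is early; the per cent of the stretch says where it lies on the way, which is another measure.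

We look again at the two new bonds, N4-C1 and N6-C5: 74% into the stretch of the path in which the bonds change, the electronic energy at B3LYP-D3(BJ)/def2-SVP in the gas phase stands at 18.1 kcal/mol below the complex of the two partners; N4-C1 is 1.75 Å long (bond order 0.88), N6-C5 is 1.61 Å long (0.98).

From the point at 74% of that stretch the energy has 49.9 kcal/mol yet to fall to the minimum at the product end of the path. The step has a reaction energy of -68.0 kcal/mol in electronic energy between the minima at the two ends of the path at B3LYP-D3(BJ)/def2-SVP in the gas phase.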